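`N#C[C:7]#[N+:8][CH-:1][C:2]1=[C:4]([CH3:3])CCC1`

A cyano group sits on C7 and a methyl group on C4 in the step drawn as `N#C[C:7]#[N+:8][CH-:1][C:2]1=[C:4]([CH3:3])CCC1>>N#C/[CH:7]=[N:8]/[CH:1]=[C:2]1/CCC[C:4]1=[CH2:3]`. As drawn, from left to right, this step is a [1,6] shift of hydrogen from a methyl group, cis to the dipole on the far carbon of the vinyl group, to the nitrile carbon of a C-vinyl nitrile ylide, giving a 2-azatriene. The reactant, `[CH3:3][C:4]1=[C:2]([CH-:1][N+:8]#[C:7]C#N)CCC1`, carries a formal positive charge on N8 and a formal negative charge on C1, which bears one hydrogen. C1 links N8 to C2, a member of a five-membered carbocycle, and C2 is doubly bonded to its ring neighbour C4. The methyl carbon C3 stands on C4, and H3 is one of its three hydrogens. At the other end of the chain, C7 bears no hydrogen. The product, `[CH2:3]=[C:4]1CCC/[C:2]1=[CH:1]/[N:8]=[CH:7]/C#N`, carries no formal charge. The H3-C3 bond breaks and the H3-C7 bond forms: H3 passes from C3 to C7, which in the product is doubly bonded to N8. C3-C4 rises to a double bond, and C3 becomes an exocyclic methylene end with two hydrogens. C4-C2 drops to a single bond. C2-C1 rises to a double bond. As its zero a barrier has the reactant at its lowest located minimum; the structures are the gas-phase ones throughout, and a solvent model is laid on them in single-point calculations; one level serves throughout, B3LYP-D3(BJ)/def2-SVP, and the energies are electronic. This step's barrier is 16.6 kcal/mol in the gas phase and 17.2 kcal/mol in a conductor-like polarizable continuum model of toluene, a shift of +0.6 kcal/mol with the change of medium. Looking at all 166 counted steps of this class, the barrier shifts by a median of +0.6 kcal/mol, in eight of ten steps by +0.4 kcal/mol to +0.8 kcal/mol; this step is one of the counted; it lies within that span. When a further step of the class is taken up, the estimate of the barrier in the conductor-like model of toluene is the value in the gas phase plus 0.6 kcal/mol; that estimate has a margin of 0.2 kcal/mol, the farthest that the span runs from its median; the margin speaks of the shift alone and leaves open whether the continuum model is right. For the step at hand, 16.6 kcal/mol plus 0.6 kcal/mol gives 17.2 kcal/mol, the very value computed in the conductor-like model of toluene, to the tenth; without the 0.6 kcal/mol of the rule the gap is 0.6 kcal/mol.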